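The reactant side as drawn is a single molecule: a cyclobutyl group hanging on a five-membered ring made of two carbons and a chain of three oxygens. The full reaction is `C1CC([C@@H:4]2[O:3][O:5][O:8][CH2:2]2)C1>>[O+:8]([O-:5])=[CH2:2].C1CC([CH:4]=[O:3])C1`. Two ring bonds break, C2-C4 and O5-O3, and the ring splits into a carbonyl oxide and cyclobutanecarbaldehyde. In the calculation the product end of the path is one complex in which the product molecules lie side by side.

In e, and in the order reactant end of the path, transition state, product end, the labelled atoms bear these IAO charges, at B3LYP-D3(BJ)/def2-SVP: C2 -0.06, -0.04, 0.05; O8 -0.20, 0.02, 0.05; O5 -0.05, -0.22, -0.46; O3 -0.21, -0.35, -0.39; C4 0.08, 0.15, 0.28. O5 is the middle oxygen of the three-oxygen chain and becomes the terminal, formally negative oxygen of the carbonyl oxide; among the labelled atoms O5 has become more negative by 0.17 e on the way to the transition state, more than any other. O8 is the ring oxygen bonded to the methylene carbon C2, and it is drawn with the formal positive charge in the carbonyl oxide; the largest shift toward positive charge among the labelled atoms on the way to the transition state is O8's: 0.22 e. On the drawing O8 sits next to the O5-O3 bond, joined directly to O5. By the transition state about half of the shift in charge on the labelled atoms has taken place.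

Bond by bond, the Wiberg order (IAO basis, at B3LYP-D3(BJ)/def2-SVP) at the reactant end of the path, the transition state, the product end: C2-C4 0.95, 0.50, 0.00; O5-O3 0.97, 0.34, 0.01; C2-O8 0.98, 1.20, 1.57; O3-C4 0.95, 1.48, 1.87. O5-O3 is the oxygen-oxygen bond on the side of the ring that carries the cyclobutyl group, and C2-C4 is the only carbon-carbon bond of the five-membered ring; at the transition state O5-O3, which breaks, has gone through 66% of its change in bond order, the most among the bonds that form or break, and C2-C4, which breaks, through 47%, the least. The synchronicity at the transition state is 0.83: it is counted only over the bonds that form or break (C2-C4 and O5-O3), not over those that only change their order, and 1 would mean that all of them have gone through the same share of their change in bond order. For the opening of the trioxygen ring into its two fragments the calculation gives a barrier of 27.5 kcal/mol in electronic energy above the reactant at its lowest located minimum at ωB97M-V/def2-TZVP//B3LYP-D3(BJ)/def2-SVP in the gas phase. ωB97M-V/def2-TZVP puts the barriers of this class too high, and here B3LYP-D3(BJ)/def2-SVP happens to be the better guide: in the gas phase it gives this step an electronic barrier of 18.7 kcal/mol above the reactant at its lowest located minimum.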